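As drawn, `C[C@@H:8]1[CH2:2][O:4][C:9]1=O>>C[CH:8]=[C:9]=O.[CH2:2]=[O:4]` carries a methyl group and one hydrogen on C8, two hydrogens on C2, and a carbonyl oxygen outside the ring on C9, the carbon next to C8. The step drawn here, read from left to right, is a [2+2] cycloreversion of a beta-lactone to a ketene and a carbonyl compound. The reactant `C[C@@H:8]1[CH2:2][O:4][C:9]1=O` is a four-membered ring of C8, C2, O4 and C9, in which O4 is the ring oxygen of the ester group and C8 is a stereocentre. On the right stand two molecules, the ketene `C[CH:8]=[C:9]=O` and formaldehyde `[CH2:2]=[O:4]`. C8-C2 breaks, and O4-C9 breaks in the same step. C8-C9 rises to a double bond, which gives the cumulated chain from C8 through C9 to its oxygen. C2-O4 rises to a double bond, which makes C2 the methylene end of formaldehyde and O4 its carbonyl oxygen. C8 is no stereocentre in the ketene. Every barrier here is an electronic energy at B3LYP-D3(BJ)/def2-SVP; barriers are heights above the reactant at its lowest located minimum; every structure stays as optimised in the gas phase; a solvent model changes the energy alone. The barrier of this step is 58.0 kcal/mol in a conductor-like polarizable continuum model of acetonitrile, 58.6 kcal/mol in the SMD (solvation model based on density) continuum model of acetonitrile: the change of model shifts the barrier by +0.6 kcal/mol. Across the 167 steps counted in this class, the median shift of the barrier is +0.5 kcal/mol; eight of ten lie between +0.3 kcal/mol and +0.8 kcal/mol; this step is one of the counted; it lies within that span. When a further step of the class is taken up, the estimate of the barrier in the SMD model of acetonitrile is the value in the conductor-like model of acetonitrile plus 0.5 kcal/mol; that estimate has a margin of 0.3 kcal/mol, the span's greatest distance from the median; what the margin covers is the shift's spread among the counted steps, not a model's error; with 0.3 kcal/mol of margin on 0.5 kcal/mol, eight cases of ten share the sign of the shift, while its size runs from +0.3 kcal/mol to +0.8 kcal/mol. Taking this step as the case, 58.0 kcal/mol plus 0.5 kcal/mol is 58.5 kcal/mol; computed in the SMD model of acetonitrile, the barrier is 58.6 kcal/mol; the two lie 0.1 kcal/mol apart, inside the margin; with nothing added the gap would be 0.6 kcal/mol.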